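Start with the structures of `[CH2:5]=[S+:9][O-:4].C/[CH:3]=[CH:6]\CO>>C[C@H:3]1[CH2:5][S:9][O:4][C@H:6]1CO`. C5 carries two hydrogens and is bound to S9, and S9 carries O4; S9 bears the formal positive charge, O4 the formal negative one. On the alkene, C3 bears a methyl group and C6 a hydroxymethyl group, whose hydroxyl oxygen stays outside the reaction. In the product, C5-C3 and O4-C6 form, C3-C6 drops to a single bond, C5-S9 drops to a single bond, and a five-membered ring closes.

As drawn, from left to right, this step is a 1,3-dipolar cycloaddition of a sulfine (a thiocarbonyl oxide) to an alkene.

The transition state is endo, with the reacting atoms in a ring of five. How high is the barrier of this step? Is that one number, and from which zero is it counted?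

For a start, the level is ωB97M-V/def2-TZVP//B3LYP-D3(BJ)/def2-SVP in the gas phase, the energies are given in electronic energy and a barrier is counted from the separated molecules, unless something else is named. The calculation gives this saddle point a 13.4 kcal/mol barrier above the separated molecules, in electronic energy at ωB97M-V/def2-TZVP//B3LYP-D3(BJ)/def2-SVP in the gas phase.

What happens once the kind of energy changes? The zero-point term comes next, and the computed value is a 15.2 kcal/mol barrier above the separated molecules, in electronic energy with zero-point energy at ωB97M-V/def2-TZVP//B3LYP-D3(BJ)/def2-SVP in the gas phase.

The enthalpy of activation is the enthalpy of the transition state minus the enthalpy of the starting point of the count. Here the step has a 14.2 kcal/mol barrier above the separated molecules, in enthalpy at ωB97M-V/def2-TZVP//B3LYP-D3(BJ)/def2-SVP in the gas phase.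

And in free energy? The step then carries a 28.3 kcal/mol barrier above the separated molecules, in free energy (harmonic, 1 atm) at ωB97M-V/def2-TZVP//B3LYP-D3(BJ)/def2-SVP in the gas phase. The treatment of the low modes is the next choice, and with it the step has a 28.3 kcal/mol barrier above the separated molecules, in free energy (low modes after Grimme, 1 atm) at ωB97M-V/def2-TZVP//B3LYP-D3(BJ)/def2-SVP in the gas phase. The standard state is the last choice, and there the calculation arrives at a 26.4 kcal/mol barrier above the separated molecules, in free energy (low modes after Grimme, 1 M) at ωB97M-V/def2-TZVP//B3LYP-D3(BJ)/def2-SVP in the gas phase.

From where is the barrier counted? The two partners can meet as a complex, and that minimum at the reactant end of the path is a zero of its own. From it the step has a 23.2 kcal/mol barrier above the complex of the two partners, in electronic energy at ωB97M-V/def2-TZVP//B3LYP-D3(BJ)/def2-SVP in the gas phase. The same zero carries a 25.6 kcal/mol barrier above the complex of the two partners, in free energy (harmonic, 1 atm) at ωB97M-V/def2-TZVP//B3LYP-D3(BJ)/def2-SVP in the gas phase.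

How far apart do the two zeros lie? Counted from the complex of the two partners the barrier in electronic energy at B3LYP-D3(BJ)/def2-SVP in the gas phase is 14.7 kcal/mol higher than counted from the separated molecules. The depth of the complex is no sharp number here: in a double-zeta basis close partners borrow each other's basis functions, and that lowers both the complex and the transition state by a few kcal/mol against the separated molecules.

Where does the step lead?

The path shows a -32.7 kcal/mol reaction energy between the minima at the two ends of the path, in electronic energy at B3LYP-D3(BJ)/def2-SVP in the gas phase.

The step ends with a -29.7 kcal/mol reaction energy between the minima at the two ends of the path, in electronic energy at ωB97M-V/def2-TZVP//B3LYP-D3(BJ)/def2-SVP in the gas phase.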